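What can be read off the drawing before any energy is asked for? The reactant `Brc1ccc([C:5]2=[CH:4][CH:9]=[CH:7]C[CH2:6]2)cc1` is a six-membered ring carrying a conjugated diene, and the bromophenyl group sits on C5, at one end of that diene. Next to C5 stands C6, a saturated carbon that bears H6. At the other end of the diene stands C7. In the product `Brc1ccc([C:5]2=[CH:6]C[CH2:7][CH:9]=[CH:4]2)cc1` the aryl group is still on C5. H6-C6 breaks and H6-C7 forms. C6-C5 rises to a double bond, and so does C4-C9. C5-C4 drops to a single bond, and C9-C7 does likewise. No bond to the aryl ring is touched.

What would one say without a computer? The forecaster reasoned that the aryl group continues the diene in a line in the reactant and becomes a branch on an inner diene carbon in the product. It reasoned that the branched arrangement should stabilise somewhat less, so the product was expected to lie slightly above the reactant. For the barrier, the forecaster argued that the ring would have to flatten to let the hydrogen bridge the two end carbons. It thought that the aryl group could take a small amount off the climb.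

Before any number can be weighed, its convention has to be known: energies are given in electronic energy at ωB97M-V/def2-TZVP//B3LYP-D3(BJ)/def2-SVP in the gas phase, unless something else is named, and a barrier is counted from the reactant at its lowest located minimum. For the saddle point the calculation finds a 45.2 kcal/mol barrier in electronic energy above the reactant at its lowest located minimum at ωB97M-V/def2-TZVP//B3LYP-D3(BJ)/def2-SVP in the gas phase. On that height, the blind forecast of 37.0 kcal/mol for the barrier in electronic energy above the reactant at its lowest located minimum at ωB97M-V/def2-TZVP//B3LYP-D3(BJ)/def2-SVP in the gas phase came out 8.2 kcal/mol too low. As to the balance between the two sides: the blind forecast of 1.5 kcal/mol for the reaction energy in electronic energy between the separate, relaxed molecules of the two sides at ωB97M-V/def2-TZVP//B3LYP-D3(BJ)/def2-SVP in the gas phase came out 0.8 kcal/mol too high, which counts as a hit.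

Which kind of energy is meant by the barrier? With the vibrational ground level included, going from electronic energy to electronic energy with zero-point energy at B3LYP-D3(BJ)/def2-SVP in the gas phase lowers the barrier, counted from the reactant at its lowest located minimum, by 3.5 kcal/mol. One step on, going from electronic energy to enthalpy at B3LYP-D3(BJ)/def2-SVP in the gas phase lowers the barrier, counted from the reactant at its lowest located minimum, by 3.8 kcal/mol. The free energy of activation is the difference in free energy between the saddle point and the reactant, thermal and entropic terms included. Here going from electronic energy to free energy (harmonic, 1 atm) at B3LYP-D3(BJ)/def2-SVP in the gas phase lowers the barrier, counted from the reactant at its lowest located minimum, by 3.2 kcal/mol. With the low modes treated separately and the standard state changed, the computed result is a 42.1 kcal/mol barrier in free energy (low modes after Grimme, 1 M) above the reactant at its lowest located minimum at ωB97M-V/def2-TZVP//B3LYP-D3(BJ)/def2-SVP in the gas phase.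

How does the number depend on the method? Kept on the same geometries, on the geometries optimised at B3LYP-D3(BJ)/def2-SVP, the saddle point's and those of the minima on both sides, the barrier in electronic energy above the reactant at its lowest located minimum in the gas phase comes to 44.6 kcal/mol at B3LYP-D3(BJ)/def2-SVP, 42.8 kcal/mol at PBE0-D3(BJ)/def2-SVP, 42.8 kcal/mol at PBE0-D3(BJ)/def2-TZVP, 46.0 kcal/mol at ωB97X-D/def2-TZVP and 45.2 kcal/mol at ωB97M-V/def2-TZVP. In shifts, set against B3LYP-D3(BJ)/def2-SVP, PBE0-D3(BJ)/def2-TZVP//B3LYP-D3(BJ)/def2-SVP lowers the barrier, counted from the reactant at its lowest located minimum, by 1.8 kcal/mol, both in electronic energy in the gas phase, while set against B3LYP-D3(BJ)/def2-SVP, ωB97X-D/def2-TZVP//B3LYP-D3(BJ)/def2-SVP raises the barrier, counted from the reactant at its lowest located minimum, by 1.4 kcal/mol, both in electronic energy in the gas phase.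

What does a surrounding medium do? In the one case, going from the gas phase to a conductor-like polarizable continuum model of toluene at B3LYP-D3(BJ)/def2-SVP, in electronic energy, moves the barrier, counted from the reactant at its lowest located minimum, by 0.0 kcal/mol, which counts as about the same. In the other, going from the gas phase to a conductor-like polarizable continuum model of acetonitrile at B3LYP-D3(BJ)/def2-SVP, in electronic energy, moves the barrier, counted from the reactant at its lowest located minimum, by 0.1 kcal/mol, which counts as about the same.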